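Which bonds have to be made and which have to be broken in `C=CC[N+:5](=[CH2:9])[O-:6].NC(=O)[CH:8]=[CH2:7]>>C=CC[N:5]1[CH2:9][C@H:8](C(N)=O)[CH2:7][O:6]1`? Two bonds form: C9-C8 and O6-C7. Nothing in the drawn structures breaks outright. The other drawn changes are changes of order: C9-N5 drops to a single bond, and C8-C7 drops to a single bond.

As drawn, from left to right, this step is a 1,3-dipolar cycloaddition of a nitrone to an alkene.

What are the two molecules on the left? The nitrone has a central nitrogen, N5, with a formal positive charge. N5 is bonded to O6, which has a formal negative charge, and it is double-bonded to C9. The alkene partner contributes its two doubly bonded carbons, C8 and C7.

What sits on the reacting atoms? C9 is a methylene end: it carries two hydrogens and is bonded to nothing else but N5. O6 carries no further group. N5 bears an allyl group, joined through its methylene carbon, so a second carbon-carbon double bond stands two atoms away from N5. That double bond is drawn unchanged in the product. On the alkene, C7 is a methylene end with two hydrogens. C8 carries one hydrogen and a primary amide group, joined through the carbonyl carbon, and the amide nitrogen carries two hydrogens. The amide group therefore sits on the carbon that bonds to C9, and the unsubstituted methylene end is the carbon that bonds to O6.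

What does the product look like? Following the new connections from N5 leads through C9, C8, C7 and O6 and back to N5, so a five-membered ring closes, with its nitrogen and oxygen directly bonded to each other. The formal charges on N5 and O6 are gone as drawn. The allyl group stays on the ring nitrogen, N5, and the amide group stays on C8, which is drawn as a stereocentre. C9 and C7 are now ring methylene groups.

What shape do the reacting atoms take at the saddle point? There they form a ring of five atoms, and the shape is endo, with the amide carbonyl group s-cis to the C8-C7 double bond.

Counted from the complex of the two partners, the energies are electronic, at B3LYP-D3(BJ)/def2-SVP in the gas phase; how far a bond has come is measured by the share made of its change in Wiberg bond order from end to end of the path. 10.2 kcal/mol up to the saddle point, -20.9 kcal/mol from end to end of the path. The saddle point has C9-C8 at 2.23 Å (bond order 0.35) and O6-C7 at 1.96 Å (bond order 0.45).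

On the mean the two forming bonds have come 40% of their way at the saddle point; the 415 steps of its class computed alike show a median of 39%, eight of ten between 30% and 42%: this step lies inside that span. Halved at the median of their reaction energies, -20.9 kcal/mol, these steps show a median of 37% at the saddle points of the more downhill half and of 41% in the other half: in this class the bonds have come less far at the saddle points of the more downhill steps; this step is of the more downhill half. Beside two other classes computed alike, from the most downhill on, each with its median reaction energy and the median of how far the bonds have come at its saddle points: 123 steps of the kind a 1,3-dipolar cycloaddition of an azomethine ylide to an alkyne: -67.2 kcal/mol, 21%; this step's own class, 415 steps: -20.9 kcal/mol, 39%; 58 steps of the kind a 1,5-electrocyclisation of a vinyldiazo compound to a 3H-pyrazole: -2.4 kcal/mol, 41%. In this step's class the bonds have come within 9 points of the class's median in eight of ten or more of the steps: so much to allow for on a next step of the class; less far the more downhill that next step is. At the more reliable ωB97M-V/def2-TZVP the median reaction energy for the 1,5-electrocyclisation of a vinyldiazo compound to a 3H-pyrazole would be about -9 kcal/mol in place of -2.4 kcal/mol.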